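`F[C:5]([CH:8]=[CH2:4])=[CH2:9].C1CC1[CH:2]=[O:6]`

Let us start with the bonds. C9-C2 forms and C4-O6 forms; these are the two new bonds. Inside the diene, C9-C5 drops to a single bond, C8-C4 drops to a single bond, and C5-C8 rises to a double bond. In the aldehyde, C2-O6 drops to a single bond. We write the diene as `F[C:5]([CH:8]=[CH2:4])=[CH2:9]`, with fluorine on C5, and the aldehyde as `C1CC1[CH:2]=[O:6]`, with the cyclopropyl group on C2. The product `F[C:5]1=[CH:8][CH2:4][O:6][C@H:2](C2CC2)[CH2:9]1` holds a six-membered ring with one oxygen, and C2 keeps its cyclopropyl group.

At the saddle point the reacting atoms form a ring of six atoms, and the arrangement is endo. All stationary points, the saddle point and the minima on both sides, come from optimisation at B3LYP-D3(BJ)/def2-SVP.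

How high is the climb to that saddle point, and what does the number become when we put other levels on the same geometries? Before any energy goes on the board, one convention: what follows is electronic energy at B3LYP-D3(BJ)/def2-SVP in the gas phase wherever nothing else is named, with each barrier counted from the separated molecules.

For the geometry's own level we write down a barrier of 22.6 kcal/mol in electronic energy above the separated molecules at B3LYP-D3(BJ)/def2-SVP in the gas phase. Beside it goes a -23.8 kcal/mol reaction energy in electronic energy between the separate, relaxed molecules of the two sides at B3LYP-D3(BJ)/def2-SVP in the gas phase.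

Now we keep the small basis set and take another name. The single points yield a barrier of 20.1 kcal/mol in electronic energy above the separated molecules at PBE0-D3(BJ)/def2-SVP//B3LYP-D3(BJ)/def2-SVP in the gas phase. As a shift, set against B3LYP-D3(BJ)/def2-SVP, PBE0-D3(BJ)/def2-SVP//B3LYP-D3(BJ)/def2-SVP lowers the barrier, counted from the separated molecules, by 2.5 kcal/mol, both in electronic energy in the gas phase. Its companion for the whole step is a -32.6 kcal/mol reaction energy in electronic energy between the separate, relaxed molecules of the two sides at PBE0-D3(BJ)/def2-SVP//B3LYP-D3(BJ)/def2-SVP in the gas phase.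

Next on the board stands a barrier of 25.0 kcal/mol in electronic energy above the separated molecules at ωB97X-D/def2-SVP//B3LYP-D3(BJ)/def2-SVP in the gas phase. Here, set against B3LYP-D3(BJ)/def2-SVP, ωB97X-D/def2-SVP//B3LYP-D3(BJ)/def2-SVP raises the barrier, counted from the separated molecules, by 2.4 kcal/mol, both in electronic energy in the gas phase.

Then come the two entries that share a name and differ in basis set. With the one we get a barrier of 24.6 kcal/mol in electronic energy above the separated molecules at M06-2X/6-31G(d)//B3LYP-D3(BJ)/def2-SVP in the gas phase, and set against B3LYP-D3(BJ)/def2-SVP, M06-2X/6-31G(d)//B3LYP-D3(BJ)/def2-SVP raises the barrier, counted from the separated molecules, by 2.0 kcal/mol, both in electronic energy in the gas phase. With the other we get a barrier of 27.3 kcal/mol in electronic energy above the separated molecules at M06-2X/def2-TZVP//B3LYP-D3(BJ)/def2-SVP in the gas phase, and set against B3LYP-D3(BJ)/def2-SVP, M06-2X/def2-TZVP//B3LYP-D3(BJ)/def2-SVP raises the barrier, counted from the separated molecules, by 4.7 kcal/mol, both in electronic energy in the gas phase. The reaction energies of this pair are a -29.8 kcal/mol reaction energy in electronic energy between the separate, relaxed molecules of the two sides at M06-2X/6-31G(d)//B3LYP-D3(BJ)/def2-SVP in the gas phase and a -24.7 kcal/mol reaction energy in electronic energy between the separate, relaxed molecules of the two sides at M06-2X/def2-TZVP//B3LYP-D3(BJ)/def2-SVP in the gas phase.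

One entry is left. What does it do to the same saddle point? We find a barrier of 27.0 kcal/mol in electronic energy above the separated molecules at ωB97M-V/def2-TZVP//B3LYP-D3(BJ)/def2-SVP in the gas phase. Beside it we note a -24.5 kcal/mol reaction energy in electronic energy between the separate, relaxed molecules of the two sides at ωB97M-V/def2-TZVP//B3LYP-D3(BJ)/def2-SVP in the gas phase. For the shift, set against B3LYP-D3(BJ)/def2-SVP, ωB97M-V/def2-TZVP//B3LYP-D3(BJ)/def2-SVP raises the barrier, counted from the separated molecules, by 4.4 kcal/mol, both in electronic energy in the gas phase.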